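`C/[N:7]=[N+:5](\C)[N-:4]c1ccccc1.FC(F)(F)[C:8]#[CH:3]>>C[N:7]1[N:5](C)[N:4](c2ccccc2)[C:8](C(F)(F)F)=[CH:3]1`

`CCOC(=O)[N-:4]/[N+:5](C)=[N:7]/C.FC(F)(F)[C:8]#[CH:3]>>CCOC(=O)[N:4]1[N:5](C)[N:7](C)[CH:3]=[C:8]1C(F)(F)F`

Read from left to right, both reactions drawn here are of one class: each is a 1,3-dipolar cycloaddition of an azimine to an alkyne.

The single change between the two structures lies on N4: the phenyl member has a phenyl ring bonded there through one ring carbon, and the ethoxycarbonyl member has an ethoxycarbonyl group bonded there through its carbonyl carbon. The rest of the two drawings is identical. Each azimine is an open chain of three nitrogens, N7, N5 and N4. N7 carries a methyl group and is doubly bonded to N5; N5 carries the second methyl group and a formal positive charge; N4 carries the varied group and a formal negative charge. The partner in both members is a terminal alkyne, with a hydrogen on C3 and a trifluoromethyl group on C8. Two bonds form, N7-C3 and N4-C8, joining the ends of the azimine to the two alkyne carbons, and no bond breaks outright. N7-N5 drops to a single bond, and C3-C8 drops to a double bond. The varied group sits directly on a reacting atom, one that gains a bond to C8. Each product is a neutral ring of five atoms, N7, N5, N4, C8 and C3, with the formal charges gone. In it the varied group on N4 stands beside C8, the ring carbon that bears the trifluoromethyl group, and each of the three ring nitrogens carries one substituent.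

Both kinds of energy rest on the geometries computed at B3LYP-D3(BJ)/def2-SVP, and the harmonic frequencies are computed there too; all barriers here come from one level, B3LYP-D3(BJ)/def2-SVP, in the gas phase; for either member a barrier is the height above the separated molecules; at 1.0 kcal/mol or less a gap counts as too close to call; to get the zero-point-corrected energy, the harmonic vibrations' zero-point energy is added to the electronic energy.

In electronic energy the calculation gives 3.5 kcal/mol for the phenyl member and 2.0 kcal/mol for the ethoxycarbonyl member; between the two lies a gap of 1.5 kcal/mol, the ethoxycarbonyl member being the lower.

In the zero-point-corrected energy one finds a barrier of 4.5 kcal/mol for the phenyl member and of 3.1 kcal/mol for the ethoxycarbonyl member, a gap of 1.4 kcal/mol with the ethoxycarbonyl member as the lower.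

The barriers move by +1.0 kcal/mol for the phenyl member and by +1.1 kcal/mol for the ethoxycarbonyl member between electronic energy and the zero-point-corrected energy; the gap between the two, counted as the ethoxycarbonyl member's barrier less the phenyl member's, changes from -1.5 kcal/mol to -1.4 kcal/mol, by 0.1 kcal/mol.

Taking the counted pairs of the class together, 532 pairs of 359 reactions, 0.9 kcal/mol is the median size of a barrier's move and 0.2 kcal/mol that of a gap's; eight of ten gaps move by 0.3 kcal/mol or less; 355 of the pairs have a gap that is called in electronic energy: in the zero-point-corrected energy the order is kept in 342 of these, turned round in none and too close to call in 13; this pair is among those counted.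

Turning to a further pair of the class, the gap in the zero-point-corrected energy is estimated as the gap in electronic energy, plus or minus 0.3 kcal/mol in eight cases of ten; a barrier by itself moves by 0.9 kcal/mol in the median, at least twice as far as a gap (0.2 kcal/mol); these numbers leave aside how near the harmonic treatment comes to the truth.

Worked on this pair: a move of 0.1 kcal/mol, within the 0.3 kcal/mol that eight of ten keep; the pair's order holds: the ethoxycarbonyl member has the lower barrier in electronic energy and in the zero-point-corrected energy.

How often such an estimate holds was counted on some computed cases of the class; for further cases it may hold less often.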